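`O[CH2:10][OH:6].[H]/[N:5]=[N:9]/[N:4]=[CH2:11]>>[H]/[O+]=[CH:10]\[O-:6].[NH2:5]/[N:9]=[NH+:4]/[CH2-:11]`

Of the four bonds that form or break in this drawing, has the bond between oxygen and hydrogen in one hydroxyl group of the diol come furthest at the transition state?

As drawn, one partner is a methylene carbon bearing two hydroxyl groups, `O[CH2:10][OH:6]`, and the other is a chain of three nitrogens closed by a methylene end, `[H]/[N:5]=[N:9]/[N:4]=[CH2:11]`. The products are `[H]/[O+]=[CH:10]\[O-:6]` and `[NH2:5]/[N:9]=[NH+:4]/[CH2-:11]`. Two hydrogens cross over: H10-N4 forms, H6-N5 forms, C10-H10 breaks, O6-H6 breaks.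

For the two partners, where the path begins and where it ends, the molecules lie side by side in one complex.

Bond by bond, the Wiberg order (IAO basis, at B3LYP-D3(BJ)/def2-SVP) at the reactant end of the path, then at the transition state, then at the product end: H10-N4 0.00, 0.34, 0.84; H6-N5 0.11, 0.69, 0.87; C10-H10 0.93, 0.48, 0.00; O6-H6 0.76, 0.21, 0.03; C11-N4 1.89, 1.61, 1.25; N9-N4 1.18, 1.38, 1.49; C10-O6 1.03, 1.35, 1.72; N9-N5 1.84, 1.35, 1.10.

O6-H6 is the hydroxyl bond of the diol, and H10-N4 joins the hydrogen from the diol carbon to the nitrogen next to the methylene end; of the bonds that form or break, O6-H6, which breaks, has come furthest at the transition state, 76% of its change in bond order, and H10-N4, which forms, least, 41%.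

In e, and once more in the order reactant end of the path, transition state, product end, the named atoms bear these IAO charges, at B3LYP-D3(BJ)/def2-SVP: C11 -0.09, -0.23, -0.42; N4 -0.12, 0.00, 0.04; H10 0.11, 0.08, 0.26; C10 0.16, 0.24, 0.42; N9 0.02, -0.06, -0.14; N5 -0.30, -0.31, -0.42; H6 0.32, 0.27, 0.26; O6 -0.56, -0.55, -0.51.

C11 is the methylene carbon at the end of the nitrogen chain, drawn with a formal negative charge in the product; on the way to the transition state C11 has become more negative by 0.14 e: the largest such shift among the named atoms.

N4 is its neighbour, the nitrogen that receives H10 and is drawn with a formal positive charge in the product; the largest shift toward positive charge among the named atoms on the way to the transition state is N4's: 0.12 e.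

Between the diol and the nitrogen chain as whole molecules, neither partner's net charge reaches 0.05 e at the transition state.

Added up over the changing bonds that end at one atom, the Wiberg orders at the reactant end of the path, at the transition state and at the product end come to: N4 (H10-N4, C11-N4 and N9-N4): 3.07, 3.33, 3.58, at the transition state neither lowest nor highest by as much as 0.10.

For the double hydrogen transfer from the diol to the nitrogen chain the calculation gives a 46.1 kcal/mol barrier in electronic energy above the separated molecules at ωB97M-V/def2-TZVP//B3LYP-D3(BJ)/def2-SVP in the gas phase.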